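`C[C:4]1=[C:7](N)[C:6](=O)[CH:3](C)O1`

Two bonds carry the skeleton change: C3-C4 forms and C3-C6 breaks. I start there. The reactant is `C[C:4]1=[C:7](N)[C:6](=O)[CH:3](C)O1`, a ring of five atoms as drawn, with the ring oxygen joined to both C3 and C4. C3 bears a methyl group and is bonded to the carbonyl carbon C6. C4 bears a methyl group and is drawn with a double bond to C7, the carbon that holds the amino group.

Now I move C3. It lets go of C6 and attaches to C4. The oxygen already bridges C3 and C4, so a ring of three atoms closes in the product. That leaves C6 attached only to C7 and to its oxygen. C4-C7 drops to a single bond. C6-C7 rises to a double bond. I write the product as `C[C:4]1([C:7](N)=[C:6]=O)O[CH:3]1C`. The whole step is `C[C:4]1=[C:7](N)[C:6](=O)[CH:3](C)O1>>C[C:4]1([C:7](N)=[C:6]=O)O[CH:3]1C`.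

The reacting atoms are C3, C4, C7 and C6. At the saddle point they form a ring of four atoms. Good, the step is clear.

What do I still want? How high is the barrier? How much does the number move when the saddle point and the minima on both sides are kept and only the level changes? What does the dispersion term do to it? And where does the product lie in energy?

I fix the convention, then the numbers: barriers are counted from the minimum at the reactant end of the path; unless something else is named they are given in electronic energy, in the gas phase, at B3LYP-D3(BJ)/def2-SVP.

I take the barrier at each level on these structures, and the calculation finds that keeping the structures of the saddle point and of the minima on both sides as B3LYP-D3(BJ)/def2-SVP gave them, the barrier in electronic energy above the minimum at the reactant end of the path in the gas phase is 82.5 kcal/mol at B3LYP-D3(BJ)/def2-SVP, 82.5 kcal/mol at B3LYP/def2-SVP, 81.5 kcal/mol at M06-2X/def2-TZVP and 82.5 kcal/mol at ωB97M-V/def2-TZVP.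

I begin the walk with the dispersion term. At B3LYP-D3(BJ)/def2-SVP, in electronic energy, the D3(BJ) dispersion term moves the barrier, counted from the minimum at the reactant end of the path, by 0.1 kcal/mol, which counts as about the same.

Next in line is the second named level. In electronic energy in the gas phase, the change from B3LYP-D3(BJ)/def2-SVP to M06-2X/def2-TZVP//B3LYP-D3(BJ)/def2-SVP lowers the barrier, counted from the minimum at the reactant end of the path, by 1.1 kcal/mol.

Then the remaining one. In electronic energy in the gas phase, the change from B3LYP-D3(BJ)/def2-SVP to ωB97M-V/def2-TZVP//B3LYP-D3(BJ)/def2-SVP moves the barrier, counted from the minimum at the reactant end of the path, by 0.0 kcal/mol, which counts as about the same.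

Now the product side, in the same order. At the geometry's own level I get a 47.1 kcal/mol reaction energy in electronic energy between the minima at the two ends of the path at B3LYP-D3(BJ)/def2-SVP in the gas phase. With the dispersion term left out comes a 47.1 kcal/mol reaction energy in electronic energy between the minima at the two ends of the path at B3LYP/def2-SVP//B3LYP-D3(BJ)/def2-SVP in the gas phase. The next single points yield a 41.8 kcal/mol reaction energy in electronic energy between the minima at the two ends of the path at M06-2X/def2-TZVP//B3LYP-D3(BJ)/def2-SVP in the gas phase. The walk closes with a 43.4 kcal/mol reaction energy in electronic energy between the minima at the two ends of the path at ωB97M-V/def2-TZVP//B3LYP-D3(BJ)/def2-SVP in the gas phase.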